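Which atoms of nitrous oxide and of this substituted alkene become bonded, and how high is the barrier of the step?

In `[N-:4]=[N+:9]=[O:6].COC(=O)[C:8](OC(C)=O)=[CH2:1]>>COC(=O)[C@:8]1(OC(C)=O)[O:6][N:9]=[N:4][CH2:1]1`, C8 carries two groups, the methyl ester group through its carbonyl carbon and the acetoxy group through its oxygen, while C1 is a methylene end with two hydrogens. As drawn, from left to right, this step is a 1,3-dipolar cycloaddition of nitrous oxide to an alkene.

Nitrous oxide is a chain of three atoms, N4, N9 and O6, with N9 in the middle. As drawn, N4 bears a formal negative charge, N9 a formal positive charge and O6 none, and N4-N9 and O6-N9 are both drawn as double bonds. The alkene has one carbon-carbon double bond, C8-C1, and C8 bears no hydrogen.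

Two bonds form, and they join the two ends of the chain to the two alkene carbons. O6-C8 forms at the carbon with the two groups, and N4-C1 forms at the methylene end. O6-N9 drops to a single bond, and C8-C1 drops to a single bond. N4-N9 stands as a double bond in both drawn structures. The two formal charges are absent from the drawn product, where N4 and N9 are neutral. The ester group and the acetoxy group keep all their own bonds, and C1 keeps its two hydrogens.

New in `COC(=O)[C@@:8]1(OC(C)=O)[CH2:1][N:4]=[N:9][O:6]1` is a ring of five atoms, O6, N9, N4, C1 and C8, with the nitrogen-nitrogen double bond inside it. C8 now bears O6, C1, the ester group and the acetoxy group, four different substituents, and is drawn as a stereocentre of one configuration. C1 is a ring methylene between C8 and N4, and O6 links C8 to N9.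

In this class two molecules meet at the saddle point; level, geometries and harmonic frequencies: B3LYP-D3(BJ)/def2-SVP, gas phase; both barriers count from the separated molecules. Added here is the change in zero-point energy, the energy that a molecule's vibrations keep even at absolute zero. In electronic energy 23.7 kcal/mol, with zero-point energy 24.4 kcal/mol: this reaction's correction comes to +0.7 kcal/mol. In the 76 reactions counted for this class the median correction is +0.8 kcal/mol, four in five from +0.5 kcal/mol to +1.1 kcal/mol. For a further reaction of the class: its electronic barrier plus 0.8 kcal/mol, margin 0.3 kcal/mol: enough in at least four of five counted reactions. Here: 23.7 kcal/mol plus 0.8 kcal/mol makes 24.5 kcal/mol, against 24.4 kcal/mol computed: 0.1 kcal/mol apart, inside the margin.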